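We begin with the bond that forms and the bond that breaks, and we put the whole step on the board: `[Pd+:4]([c:5]1sc2[nH]c(=O)c(c(O)c2c1-c1ccccc1)C#N)(<-[P:1](C1CCCCC1)(C1CCCCC1)C1CCCCC1)<-[OH:2][B-:3](O)(O)[c:6]1ccc(cc1)F>>[Pd:4](<-[OH:2][B:3](O)O)([c:6]1ccc(cc1)F)([c:5]1c(c2c(c(C#N)c(=O)[nH]c2s1)O)-c1ccccc1)<-[P:1](C1CCCCC1)(C1CCCCC1)C1CCCCC1`. Pd4-C6 forms and C6-B3 breaks. The step is the transmetalation of an aryl boronate to palladium. Pd4 carries tricyclohexylphosphine through P1, and the metal also holds C5 of a fused thiophene and pyridone ring system, which carries a nitrile, a hydroxy group and a phenyl group. OrbMol v2 (a neural network potential) yielded structures and energies. On boron we count O2, further hydroxy groups and C6 of the fluorophenyl ring, and O2 also sits on Pd4. The drawing leaves it out, but C6 bridges B3 and Pd4 from the start.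

The forecaster, who saw only the drawing, read the start as a tight zwitterion, with positive palladium and negative boron held together by O2 and with C6 already leaning toward Pd4 from the site opposite P1. Much of the reorganisation therefore seemed done before the saddle point, leaving mainly a shift of the C6 electron pair from boron to the electrophilic metal. The electron-rich, bulky phosphine was thought to temper palladium, while the electron-poor ring system on C5 kept the metal hungry for electrons, and the para fluorine hardly mattered. Because boron already held its full set of bonds, its carbon bond seemed weakened and polarised, and the forecaster judged the barrier low. The product cancelled the charge separation, with neutral planar boron, a strong aryl bond on palladium and O2 left as a weakly held donor opposite C5, so the step looked clearly downhill, though the demands of the groups on the metal limited the gain. An exothermic, low-barrier step suggested a fairly early saddle point, yet C6 had to bridge both centres there, so the forecaster pictured the forming bond still unfinished and the breaking bond moderately stretched.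

Now we turn to the calculation. The potential approximates ωB97M-V with def2-TZVPD. We take the energies now. The measure is gas-phase electronic energy, from the starting form. The profile climbs to a saddle point 10.2 kcal/mol above the start. The path started from a single starting conformer. On the barrier the forecaster offered 9.0 kcal/mol, which is 1.2 kcal/mol too low. The step ends 5.3 kcal/mol below its start, and we read off 15.5 kcal/mol for the reverse step. On end minus start the forecaster gave -14.0 kcal/mol, which is 8.7 kcal/mol too low.

The geometry comes next. At the start Pd4-C6 is 2.35 Å, at the transition state 2.14 Å, at the end 2.04 Å. The guess of 2.17 Å for the forming bond at the transition state came out 0.03 Å too long. C6-B3 passes from 1.65 Å at the start to 2.03 Å at the transition state. The guess of 1.85 Å for the breaking bond at the saddle point ended up 0.18 Å too short. We trace the ring of Pd4, O2, B3 and C6 on the board. The angle Pd4-C6-B3 is 83° at the start and 77° in the transition state, and B3-O2 moves from 1.55 Å through 1.47 Å at the saddle to 1.40 Å. Which groups face each other round the metal? At the saddle point C6 stands opposite P1, and O2 opposite C5, and at the start the angle C5-Pd4-O2 is 169°, at the transition state 166°, at the end 171°. And the phosphine? Pd4-P1 reads 2.35 Å in the transition state, against 2.28 Å at the start and 2.41 Å at the end. No further arrangement of the groups round palladium was computed.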